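`C/[C:7](C1OCCO1)=[S+:4]\[O-:6].C[C:8]#[C:9]Br>>C[C@:7]1(C2OCCO2)[S:4][O:6][C:9](Br)=[C:8]1C`

`C/[C:7](CC#N)=[S+:4]\[O-:6].C[C:8]#[C:9]Br>>C[C@@:7]1(CC#N)[S:4][O:6][C:9](Br)=[C:8]1C`

The pair shown is made of two reactions of a single class: from left to right as drawn, a 1,3-dipolar cycloaddition of a sulfine (a thiocarbonyl oxide) to an alkyne each time.

One group separates the two drawings: the 1,3-dioxolan-2-yl member carries a 1,3-dioxolan-2-yl group on C7, joined through the ring carbon between its two oxygens, and the cyanomethyl member carries a cyanomethyl group on C7, joined through its methylene. On the left-hand side of each reaction stand two molecules. One is the sulfine, with C7 double-bonded to a positively charged S4, and S4 bonded to a negatively charged O6. The other is the alkyne, with a methyl group on C8 and a bromine on C9. On the right-hand side stands one neutral molecule holding a ring of five atoms: C7, S4, O6, C9 and C8. In both reactions two bonds are new: C7-C8 forms and O6-C9 forms. C7-S4 drops to a single bond, and C8-C9, a triple bond on the left, is a double bond on the right. No link between two atoms is gone. The changed group sits directly on C7 on both sides, at the carbon end of the sulfine on the left and on a ring carbon on the right. The methylene stands between C7 and the cyano group.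

Neither the kind of energy nor the level changes: each number is an electronic reaction energy at B3LYP-D3(BJ)/def2-SVP; lower means more negative or less positive, and a lower member is named only where the two differ by more than 1.0 kcal/mol; for both members the reaction energy is taken between the separate, relaxed molecules of the two sides, right-hand side less left-hand side; structures are not part of the comparison: reactants and products are the gas-phase ones in both media.

The reaction energies in the gas phase are -65.3 kcal/mol (the 1,3-dioxolan-2-yl member) and -62.4 kcal/mol (the cyanomethyl member): a difference of 2.9 kcal/mol, and the 1,3-dioxolan-2-yl member lies lower.

In a conductor-like polarizable continuum model of toluene the 1,3-dioxolan-2-yl member shows a reaction energy of -62.9 kcal/mol, the cyanomethyl member one of -60.0 kcal/mol; the two differ by 2.9 kcal/mol, with the 1,3-dioxolan-2-yl member the lower.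

Subtracting the 1,3-dioxolan-2-yl member's reaction energy from the cyanomethyl member's gives the energy of a formal exchange: the cyanomethyl member's reaction forwards, the 1,3-dioxolan-2-yl member's backwards.

Between the gas phase and the conductor-like model of toluene the shifts in reaction energy are +2.4 kcal/mol for the 1,3-dioxolan-2-yl member, +2.4 kcal/mol for the cyanomethyl member: the difference stays at +2.9 kcal/mol, the same to the tenth.

For 566 pairs from 461 reactions of the class, a reaction energy shifts by 2.5 kcal/mol in the median, a difference by 0.3 kcal/mol (sizes only); eight in ten differences change by 0.5 kcal/mol at most; of 435 pairs with a lower member in the gas phase, that member is still the lower in the conductor-like model of toluene in 422, the other one in none, and the call is too close in 13; this pair is part of that count.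

If the pair is a new one of this class, estimate the difference in the conductor-like model of toluene by the one in the gas phase; eight times out of ten the two lie within 0.5 kcal/mol; the lower member stays the lower in 422 of 435 pairs that can be ranked; the 0.3 kcal/mol of a difference compares with 2.5 kcal/mol for a reaction energy on its own: at least double; what is measured is the change of medium, not the error of the continuum model.

In this pair the difference is the same to the tenth at both settings, within the rule's 0.5 kcal/mol; in the gas phase as in the conductor-like model of toluene, the lower reaction energy belongs to the 1,3-dioxolan-2-yl member.

How often such an estimate holds was counted on some computed cases of the class; for further cases it may hold less often.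

Oxidised sulfur needs a larger basis than def2-SVP. B3LYP-D3(BJ)/def2-SVP puts the gas-phase reaction energies too low: on the same geometries ωB97M-V/def2-TZVP gives -54.9 kcal/mol for the 1,3-dioxolan-2-yl member and -52.8 kcal/mol for the cyanomethyl member.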